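In `C[C:8](C)=[N+:5]=[N-:2]`, two methyl groups sit on C8, the diazo carbon, and N2 is the terminal nitrogen, bonded to N5. In `Brc1ccc(C[C:9]#[CH:3])cc1`, C3 is the terminal alkyne carbon and bears hydrogen, while C9 bears the methylene group joined to the bromophenyl ring. The two molecules give `C[C:8]1(C)[N:5]=[N:2][C:9](Cc2ccc(Br)cc2)=[CH:3]1`. As drawn, from left to right, this step is a 1,3-dipolar cycloaddition of a diazo compound to an alkyne.

Which bonds change? C8-C3 and N2-C9 form, so a five-membered ring closes. C8-N5 drops to a single bond, and C3-C9 drops from a triple to a double bond.

How high should the barrier be? The forecaster reasoned that the two methyl groups on C8 would make the dipole more reactive. The forecaster judged the alkyne unactivated for want of a conjugating acceptor, and it expected a barrier above that of electron-poor partners.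

How much energy should the step release? The forecaster expected an exothermic step. It reasoned that the diazo compound is a high-energy species and that two strong sigma bonds would be made.

What does the calculation find for the climb? Throughout, energies are given in electronic energy at ωB97M-V/def2-TZVP//B3LYP-D3(BJ)/def2-SVP in the gas phase and a barrier is counted from the separated molecules, unless something else is named. The saddle point stands at an 11.9 kcal/mol barrier at ωB97M-V/def2-TZVP//B3LYP-D3(BJ)/def2-SVP in the gas phase, in electronic energy, above the separated molecules. The blind forecast of 12.0 kcal/mol for the barrier in electronic energy above the separated molecules at ωB97M-V/def2-TZVP//B3LYP-D3(BJ)/def2-SVP in the gas phase came out 0.1 kcal/mol too high, which counts as a hit.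

Does that number survive a change in the kind of energy? Zero-point energy brings a 13.0 kcal/mol barrier at ωB97M-V/def2-TZVP//B3LYP-D3(BJ)/def2-SVP in the gas phase, in electronic energy with zero-point energy, above the separated molecules.

The enthalpy of activation is the enthalpy of the saddle point minus that of the separated molecules, with zero-point and thermal energy included. Here the step has a 12.4 kcal/mol barrier at ωB97M-V/def2-TZVP//B3LYP-D3(BJ)/def2-SVP in the gas phase, in enthalpy, above the separated molecules.

Free energy is the next kind to ask about, and it gives a 25.3 kcal/mol barrier at ωB97M-V/def2-TZVP//B3LYP-D3(BJ)/def2-SVP in the gas phase, in free energy (harmonic, 1 atm), above the separated molecules. Treating the low modes separately gives a 26.4 kcal/mol barrier at ωB97M-V/def2-TZVP//B3LYP-D3(BJ)/def2-SVP in the gas phase, in free energy (low modes after Grimme, 1 atm), above the separated molecules. The standard state remains, with a 24.6 kcal/mol barrier at ωB97M-V/def2-TZVP//B3LYP-D3(BJ)/def2-SVP in the gas phase, in free energy (low modes after Grimme, 1 M), above the separated molecules.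

What do other levels make of the same structures? In the calculation, one set of structures, the saddle point and the minima on both sides as optimised at B3LYP-D3(BJ)/def2-SVP, gives a barrier in electronic energy above the separated molecules in the gas phase of 8.9 kcal/mol at B3LYP-D3(BJ)/def2-SVP, 11.0 kcal/mol at B3LYP-D3(BJ)/def2-TZVP, 11.0 kcal/mol at M06-2X/6-31G(d), 8.5 kcal/mol at PBE0-D3(BJ)/def2-SVP and 11.9 kcal/mol at ωB97M-V/def2-TZVP.

What does a continuum solvent do? Acetonitrile comes first: going from the gas phase to a conductor-like polarizable continuum model of acetonitrile at B3LYP-D3(BJ)/def2-SVP, in electronic energy, raises the barrier, counted from the separated molecules, by 1.6 kcal/mol. Toluene comes next: going from the gas phase to a conductor-like polarizable continuum model of toluene at B3LYP-D3(BJ)/def2-SVP, in electronic energy, moves the barrier, counted from the separated molecules, by 0.9 kcal/mol: the two values count as about the same.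

Where does the step lead? The path shows a reaction energy of -53.7 kcal/mol at ωB97M-V/def2-TZVP//B3LYP-D3(BJ)/def2-SVP in the gas phase, in electronic energy, between the minima at the two ends of the path. The two sides show a reaction energy of -61.0 kcal/mol at ωB97M-V/def2-TZVP//B3LYP-D3(BJ)/def2-SVP in the gas phase, in electronic energy, between the separate, relaxed molecules of the two sides. The blind forecast of -42.0 kcal/mol for the reaction energy in electronic energy between the separate, relaxed molecules of the two sides at ωB97M-V/def2-TZVP//B3LYP-D3(BJ)/def2-SVP in the gas phase came out 19.0 kcal/mol too high.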